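The bonds to be made are named by the labels in `O=C1CC/[N+:7](=[CH:2]\c2ccc(F)cc2)[N-:6]1.[CH2:4]=[O:5]>>O=C1CC[N:7]2[C@H:2](c3ccc(F)cc3)[CH2:4][O:5][N:6]12`: C2-C4 and N6-O5 form. C2-N7 drops to a single bond, and C4-O5 drops to a single bond as well.

C2 carries the fluorophenyl group and is bonded to N7, which bears a formal positive charge. Its neighbour N6 bears a formal negative charge, and both nitrogens belong to a five-membered ring. C4 and O5 are the carbon and the oxygen of the second molecule. In the product, N7, C2, C4, O5 and N6 form another five-membered ring, which shares both nitrogens with the old one.

The step drawn here, read from left to right, is a 1,3-dipolar cycloaddition of an azomethine imine to a carbonyl group. This way round is one of two ways in which these two partners could add; calculation alone does not settle which way such partners take in an experiment.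

How high is the barrier to this step, and how strongly does that height depend on the level of theory? The saddle point and the minima on both sides were optimised at B3LYP-D3(BJ)/def2-SVP in the gas phase, and every other level here is a single point on those geometries. Energies are given in electronic energy at B3LYP-D3(BJ)/def2-SVP in the gas phase and a barrier is counted from the separated molecules, unless something else is named.

Two other levels are on hand, and the question for each is what going to it does to the barrier. Take the level with the same basis set to begin with. With B3LYP-D3(BJ)/def2-SVP as the reference, B3LYP/def2-SVP//B3LYP-D3(BJ)/def2-SVP gives a barrier, counted from the separated molecules, that is 6.1 kcal/mol higher, in electronic energy in the gas phase. The next level changes functional and basis set alike. With B3LYP-D3(BJ)/def2-SVP as the reference, ωB97M-V/def2-TZVP//B3LYP-D3(BJ)/def2-SVP moves the barrier, counted from the separated molecules, by no more than 0.8 kcal/mol, in electronic energy in the gas phase: the two values count as about the same.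

What, then, are the barriers themselves? Level after level on the same structures (the saddle point and the minima on both sides, from B3LYP-D3(BJ)/def2-SVP), the barrier in electronic energy above the separated molecules in the gas phase reads 15.4 kcal/mol at B3LYP-D3(BJ)/def2-SVP, 21.5 kcal/mol at B3LYP/def2-SVP and 16.2 kcal/mol at ωB97M-V/def2-TZVP.

And what energy separates the two sides of the reaction at each of these levels? The step as drawn has a reaction energy of 9.5 kcal/mol between the separate, relaxed molecules of the two sides, in electronic energy at B3LYP-D3(BJ)/def2-SVP in the gas phase. Next comes a reaction energy of 15.0 kcal/mol between the separate, relaxed molecules of the two sides, in electronic energy at B3LYP/def2-SVP//B3LYP-D3(BJ)/def2-SVP in the gas phase. The third value is a reaction energy of 2.3 kcal/mol between the separate, relaxed molecules of the two sides, in electronic energy at ωB97M-V/def2-TZVP//B3LYP-D3(BJ)/def2-SVP in the gas phase.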